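Here is the step as drawn: `C[CH2:5][OH:7].FC(F)[C:6](c1ccco1)=[O:4]>>C[CH:5]=[O:7].FC(F)[C@H:6](c1ccco1)[OH:4]`. On the left, C5 carries a methyl group, O7 and H5, and O7 carries H7. The other molecule, `[O:4]=[C:6](c1ccco1)C(F)F`, has C6 as its carbonyl carbon, double-bonded to O4; next to C6 stand a difluoromethyl group and a furan ring joined through its carbon beside the ring oxygen. The reacting atoms thus lie in two molecules: C5, O7, H7 and H5 in the alcohol `CCO`, C6 and O4 in the other.

Which bonds have to change between the two sides? The right side holds `C[CH:5]=[O:7]` and `[OH:4][C@@H:6](c1ccco1)C(F)F`. H5 has left C5 and sits on C6, and H7 has left O7 and sits on O4. So H5-C6 and H7-O4 form, and H5-C5 and O7-H7 break. C5-O7 rises to a double bond and C6-O4 drops to a single bond. C6 ends up bearing four different groups, and the drawing gives it one definite configuration. The step drawn here, read from left to right, is an uncatalysed transfer of two hydrogens from an alcohol to a carbonyl group.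

Where was the saddle point of this step located? It and the minima on both sides were optimised at B3LYP-D3(BJ)/def2-SVP, and every other level here is a single point on those geometries. What remains open is how high the barrier stands at each level, and how the two sides of the step compare in energy at each of them. The level is B3LYP-D3(BJ)/def2-SVP in the gas phase, the energies are given in electronic energy and a barrier is counted from the separated molecules, unless something else is named.

What does going to another level do to the barrier? Two of the levels share one basis set, and they come first. Set against B3LYP-D3(BJ)/def2-SVP, B3LYP/6-31G(d)//B3LYP-D3(BJ)/def2-SVP raises the barrier, counted from the separated molecules, by 9.0 kcal/mol; both barriers are in electronic energy in the gas phase. For the second of that pair, set against B3LYP-D3(BJ)/def2-SVP, B3LYP-D3(BJ)/6-31G(d)//B3LYP-D3(BJ)/def2-SVP raises the barrier, counted from the separated molecules, by 3.8 kcal/mol; both barriers are in electronic energy in the gas phase.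

And the three levels that carry a functional of another name? Taken in turn, set against B3LYP-D3(BJ)/def2-SVP, M06-2X/6-311+G(d,p)//B3LYP-D3(BJ)/def2-SVP raises the barrier, counted from the separated molecules, by 7.8 kcal/mol; both barriers are in electronic energy in the gas phase. For the next of them, set against B3LYP-D3(BJ)/def2-SVP, PBE0-D3(BJ)/def2-TZVP//B3LYP-D3(BJ)/def2-SVP raises the barrier, counted from the separated molecules, by 2.6 kcal/mol; both barriers are in electronic energy in the gas phase. With the remaining one, set against B3LYP-D3(BJ)/def2-SVP, ωB97X-D/def2-SVP//B3LYP-D3(BJ)/def2-SVP raises the barrier, counted from the separated molecules, by 3.1 kcal/mol; both barriers are in electronic energy in the gas phase.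

How high, then, is the barrier itself at each level? With the saddle point and the minima on both sides kept as optimised at B3LYP-D3(BJ)/def2-SVP, the barrier in electronic energy above the separated molecules in the gas phase comes to 19.9 kcal/mol at B3LYP-D3(BJ)/def2-SVP, 28.9 kcal/mol at B3LYP/6-31G(d), 23.7 kcal/mol at B3LYP-D3(BJ)/6-31G(d), 27.7 kcal/mol at M06-2X/6-311+G(d,p), 22.5 kcal/mol at PBE0-D3(BJ)/def2-TZVP and 23.0 kcal/mol at ωB97X-D/def2-SVP.

How do the two sides of the step compare in energy? For the step as drawn the calculation returns a -0.3 kcal/mol reaction energy at B3LYP-D3(BJ)/def2-SVP in the gas phase, in electronic energy, between the separate, relaxed molecules of the two sides. The two levels that share a basis set give a 1.3 kcal/mol reaction energy at B3LYP/6-31G(d)//B3LYP-D3(BJ)/def2-SVP in the gas phase, in electronic energy, between the separate, relaxed molecules of the two sides and a 0.8 kcal/mol reaction energy at B3LYP-D3(BJ)/6-31G(d)//B3LYP-D3(BJ)/def2-SVP in the gas phase, in electronic energy, between the separate, relaxed molecules of the two sides. The three others give a -1.8 kcal/mol reaction energy at M06-2X/6-311+G(d,p)//B3LYP-D3(BJ)/def2-SVP in the gas phase, in electronic energy, between the separate, relaxed molecules of the two sides, a 0.4 kcal/mol reaction energy at PBE0-D3(BJ)/def2-TZVP//B3LYP-D3(BJ)/def2-SVP in the gas phase, in electronic energy, between the separate, relaxed molecules of the two sides and a -1.5 kcal/mol reaction energy at ωB97X-D/def2-SVP//B3LYP-D3(BJ)/def2-SVP in the gas phase, in electronic energy, between the separate, relaxed molecules of the two sides.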